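`C[N:4]=[N+:2]=[N-:6].COC[C:3](C(=O)OC)=[CH2:7]`

I start with the bonds. N4-C3 forms and N6-C7 forms. Those are the two new bonds, and nothing is marked as breaking outright.

Who carries these atoms? The azide is `C[N:4]=[N+:2]=[N-:6]`. N4 is the nitrogen that bears the methyl group, N2 sits in the middle with the positive formal charge, and N6 is the terminal nitrogen with the negative one. The alkene is `COC[C:3](C(=O)OC)=[CH2:7]`. C3 carries the ester group and the methoxymethyl group. C7 is the methylene end.

So the substituted nitrogen goes to the substituted carbon, and the terminal nitrogen goes to the methylene end. I commit to that pairing and draw the product: `COC[C@@:3]1(C(=O)OC)[N:4](C)[N:2]=[N:6][CH2:7]1`.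

I check the old bonds against the drawing. C3-C7 drops to a single bond. N4-N2 drops to a single bond. N2 and N6 stay joined by a double bond as drawn, and both formal charges are gone. C3 now holds four different groups, so it is a stereocentre.

At the saddle point the reacting atoms N4, N2, N6, C7 and C3 form a ring of five atoms, and the ester carbonyl group is s-trans to the reacting C3-C7 double bond.

Now the energies. I need a convention before I quote any: the level is B3LYP-D3(BJ)/def2-SVP in the gas phase and the energies are given in electronic energy, unless something else is named; a barrier is counted from the separated molecules. The saddle point and the minima on both sides were optimised there, and every other level is a single point on those geometries.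

How high is the barrier at the geometry's own level? What do the other two levels give for it? In the calculation, on the geometries optimised at B3LYP-D3(BJ)/def2-SVP, the saddle point's and those of the minima on both sides, the barrier in electronic energy above the separated molecules in the gas phase comes to 10.0 kcal/mol at B3LYP-D3(BJ)/def2-SVP, 18.7 kcal/mol at B3LYP/def2-SVP and 15.9 kcal/mol at ωB97X-D/6-311+G(d,p).

What about the reaction energy? The geometry's own level yields a reaction energy of -27.0 kcal/mol in electronic energy between the separate, relaxed molecules of the two sides at B3LYP-D3(BJ)/def2-SVP in the gas phase. Next I take the same level stripped of its dispersion term, which has a reaction energy of -19.1 kcal/mol in electronic energy between the separate, relaxed molecules of the two sides at B3LYP/def2-SVP//B3LYP-D3(BJ)/def2-SVP in the gas phase. The third level returns a reaction energy of -29.9 kcal/mol in electronic energy between the separate, relaxed molecules of the two sides at ωB97X-D/6-311+G(d,p)//B3LYP-D3(BJ)/def2-SVP in the gas phase.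

Now the shifts of the barrier, in the same order of levels. For the dispersion term, at B3LYP-D3(BJ)/def2-SVP, in electronic energy, the D3(BJ) dispersion term lowers the barrier, counted from the separated molecules, by 8.7 kcal/mol. For the third level, set against B3LYP-D3(BJ)/def2-SVP, ωB97X-D/6-311+G(d,p)//B3LYP-D3(BJ)/def2-SVP raises the barrier, counted from the separated molecules, by 5.9 kcal/mol, both in electronic energy in the gas phase.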